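In `[CH3:5][OH:7].COC[C:1](c1cccc(Cl)c1)=[O:8]>>[CH2:5]=[O:7].COC[C@H:1](c1cccc(Cl)c1)[OH:8]`, the carbonyl carbon C1 of the ketone carries a methoxymethyl group and a phenyl ring with chlorine meta to C1. The step drawn here, read from left to right, is an uncatalysed transfer of two hydrogens from an alcohol to a carbonyl group. The alcohol is methanol, `[CH3:5][OH:7]`, whose carbon C5 bears three hydrogens, H5 among them, and whose oxygen O7 bears H7. The ketone, `COC[C:1](=[O:8])c1cccc(Cl)c1`, has O8 doubly bonded to C1, and neither C1 nor O8 carries a hydrogen. H5 passes from C5 to C1: H5-C5 breaks and H5-C1 forms. H7 passes from O7 to O8: O7-H7 breaks and H7-O8 forms. C5-O7 rises to a double bond, and formaldehyde, `[CH2:5]=[O:7]`, is the product from methanol. C1-O8 drops to a single bond. C1 ends with four different substituents: the former H5, the hydroxyl oxygen O8, the methoxymethyl group and the chlorophenyl ring. The product alcohol, `COC[C@@H:1]([OH:8])c1cccc(Cl)c1`, is drawn with one configuration at C1. A solvent model enters by single points alone, on the geometries optimised in the gas phase; a barrier is counted from the separated molecules; barriers are told in electronic energy, at B3LYP-D3(BJ)/def2-SVP. From the gas phase to a conductor-like polarizable continuum model of acetonitrile this step's barrier goes from 22.1 kcal/mol to 24.7 kcal/mol, and the shift is +2.6 kcal/mol. Looking at all 249 counted steps of this class, the median of the shifts is +2.4 kcal/mol, and +1.7 kcal/mol to +3.0 kcal/mol is the span of eight in ten; this step is one of the counted; it lies within that span. If a further step of this class is in question, add 2.4 kcal/mol to the value in the gas phase, and the result estimates that step's barrier in the conductor-like model of acetonitrile, in most cases within 0.7 kcal/mol, the farthest that the span runs from its median; such a margin leaves the continuum model's own error aside. For the step at hand, 22.1 kcal/mol plus 2.4 kcal/mol gives 24.5 kcal/mol; the barrier computed in the conductor-like model of acetonitrile is 24.7 kcal/mol, a distance of 0.2 kcal/mol, inside the margin; had nothing been added, 2.6 kcal/mol would lie between the two.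

How often such an estimate holds was counted on some computed cases of the class; for further cases it may hold less often.

This step's gas-phase barrier is better taken from ωB97M-V/def2-TZVP, which on the same geometries gives 30.8 kcal/mol.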